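Question: follow the reaction `C1C[N+:3]([O-:7])=[CH:4]C1.C/[CH:6]=[CH:2]/C(F)(F)F>>C[C@H:6]1[O:7][N:3]2CCC[C@@H:4]2[C@@H:2]1C(F)(F)F` along its path from the reactant end to the product end, and say where the transition state lies and how high the barrier is.

The step drawn here, read from left to right, is a 1,3-dipolar cycloaddition of a nitrone to an alkene.

The answer starts at the reactant end, with two separate molecules. One molecule is `C1C[N+:3]([O-:7])=[CH:4]C1`, a five-membered ring made of N3, C4 and three methylene carbons. N3 carries a formal positive charge, is joined to C4 by a double bond and bears O7, which carries a formal negative charge. O7, N3 and C4 are the atoms of this molecule that take part in the new ring. The other molecule is `C/[CH:6]=[CH:2]/C(F)(F)F`, an open chain with a double bond between C6 and C2. C6 bears the methyl group, C2 bears the trifluoromethyl group, and the two groups stand trans across the double bond as drawn.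

Setting the two sides of the reaction against each other, two bonds form: C4-C2, which links the ring carbon to the carbon bearing the trifluoromethyl group, and O7-C6, which links the oxygen to the carbon bearing the methyl group. C4-N3 drops to a single bond, and C2-C6 drops to a single bond. The product `C[C@H:6]1[O:7][N:3]2CCC[C@@H:4]2[C@@H:2]1C(F)(F)F` therefore holds a new five-membered ring of O7, N3, C4, C2 and C6, which shares C4-N3 with the original ring. At the transition state the reacting atoms form a ring of five atoms, and the path is the exo one, with the methyl group as the reference group.

For the numbers now needed, the level is B3LYP-D3(BJ)/def2-SVP in the gas phase, the energies are given in electronic energy and a barrier is counted from the complex of the two partners, unless something else is named. As to the bonds, by bond order is meant the Wiberg bond order in the IAO basis, by charge the IAO charge.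

What lengths and bond orders do C4-C2 and O7-C6 show on the climb? 51% of the way along the stretch of the path in which the bonds change, the electronic energy at B3LYP-D3(BJ)/def2-SVP in the gas phase lies 14.0 kcal/mol above the complex of the two partners; C4-C2 measures 2.27 Å (bond order 0.32), O7-C6 measures 2.01 Å (0.37).

Where does the transition state lie? The transition state lies at 56% of the stretch of the path in which the bonds change.

How high does it stand? The calculation finds a barrier of 14.1 kcal/mol at B3LYP-D3(BJ)/def2-SVP in the gas phase, in electronic energy, above the complex of the two partners. Beside that value stands a barrier of 16.8 kcal/mol at ωB97M-V/def2-TZVP//B3LYP-D3(BJ)/def2-SVP in the gas phase, in electronic energy, above the complex of the two partners.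

As to its character, judged by how far the bond changes have come at the transition state, 43% on average (under 40% early, over 60% late), the transition state is central; the per cent of the stretch says where it lies on the way, which is another measure. The path has a single stage.

On the descent the bonds to read are again C4-C2 and O7-C6. 98% of the way along the stretch of the path in which the bonds change, the electronic energy at B3LYP-D3(BJ)/def2-SVP in the gas phase lies 8.0 kcal/mol below the complex of the two partners; C4-C2 measures 1.69 Å (bond order 0.89), O7-C6 measures 1.50 Å (0.89). From the point at 98% of that stretch the energy has 10.0 kcal/mol yet to fall to the minimum at the product end of the path. The step as a whole has a -18.0 kcal/mol reaction energy at B3LYP-D3(BJ)/def2-SVP in the gas phase, in electronic energy, between the minima at the two ends of the path.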